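`CC(C)(C)O/[CH:8]=[CH:5]/[CH2:4][B:7](C)C`

A: Start with the groups. C8 carries a tert-butoxy group through its oxygen and is double-bonded to C5. At the other end, C4 is a methylene carbon, and it holds the dimethylboryl group through B7. The step as drawn is `CC(C)(C)O/[CH:8]=[CH:5]/[CH2:4][B:7](C)C>>CC(C)(C)O[C@H:8]([B:7](C)C)[CH:5]=[CH2:4]`.

B: Which bonds have to change?

A: B7-C8 forms, B7-C4 breaks, C5-C8 drops to a single bond and C4-C5 rises to a double bond.

The step drawn here, read from left to right, is a 1,3-borotropic shift of an allylboron compound.

B: Before any numbers, what would one expect from the structures alone?

A: The forecaster pictured boron bridging C4 and C8 while the three carbons shared a delocalized system. The forecaster reasoned that the empty p orbital on boron would make the step possible. It expected the bonding to stay largely preserved, with no charge separation building up.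

B: And the tert-butoxy group?

A: The forecaster reasoned that oxygen donation would place electron density on C5. Boron would then arrive at a carbon that was not especially electron-rich, and that should make the transition state somewhat less comfortable.

B: What about the two ends of the step?

A: The forecaster expected the product to give up the conjugation of the enol ether and some alkene substitution. It judged that these two losses would outweigh any gain, so the step should be uphill.

B: Now the calculation. How high is the saddle point?

A: Unless something else is named, an energy here is an electronic energy at ωB97M-V/def2-TZVP on geometries from B3LYP-D3(BJ)/def2-SVP in the gas phase, and a barrier is counted from the reactant at its lowest located minimum. The calculation gives the step a 15.7 kcal/mol barrier in electronic energy above the reactant at its lowest located minimum at ωB97M-V/def2-TZVP//B3LYP-D3(BJ)/def2-SVP in the gas phase. The blind forecast of 17.0 kcal/mol for the barrier in electronic energy above the reactant at its lowest located minimum at ωB97M-V/def2-TZVP//B3LYP-D3(BJ)/def2-SVP in the gas phase was 1.3 kcal/mol too high, which counts as a hit.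

B: Is there a second place to start the count?

A: The path itself offers one, and there the step shows a 15.7 kcal/mol barrier in electronic energy above the minimum at the reactant end of the path at ωB97M-V/def2-TZVP//B3LYP-D3(BJ)/def2-SVP in the gas phase.

B: What happens if the geometries stay and the method changes?

A: With the saddle point and the minima on both sides kept as optimised at B3LYP-D3(BJ)/def2-SVP, the barrier in electronic energy above the reactant at its lowest located minimum in the gas phase comes to 18.2 kcal/mol at B3LYP-D3(BJ)/def2-SVP, 18.4 kcal/mol at B3LYP-D3(BJ)/6-31G(d), 13.8 kcal/mol at PBE0-D3(BJ)/def2-SVP, 16.4 kcal/mol at ωB97X-D/6-311+G(d,p) and 15.7 kcal/mol at ωB97M-V/def2-TZVP.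

B: And each shift against the level of the geometries?

A: Going from B3LYP-D3(BJ)/def2-SVP to B3LYP-D3(BJ)/6-31G(d)//B3LYP-D3(BJ)/def2-SVP, in electronic energy in the gas phase, moves the barrier, counted from the reactant at its lowest located minimum, by 0.2 kcal/mol, which counts as about the same. For the second comparison, going from B3LYP-D3(BJ)/def2-SVP to PBE0-D3(BJ)/def2-SVP//B3LYP-D3(BJ)/def2-SVP, in electronic energy in the gas phase, lowers the barrier, counted from the reactant at its lowest located minimum, by 4.4 kcal/mol. The third comparison runs the same way: going from B3LYP-D3(BJ)/def2-SVP to ωB97X-D/6-311+G(d,p)//B3LYP-D3(BJ)/def2-SVP, in electronic energy in the gas phase, lowers the barrier, counted from the reactant at its lowest located minimum, by 1.8 kcal/mol.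

B: Where does the step lead?

A: The path ends with a reaction energy of 5.9 kcal/mol in electronic energy between the minima at the two ends of the path at ωB97M-V/def2-TZVP//B3LYP-D3(BJ)/def2-SVP in the gas phase. The geometry calculation gives a reaction energy of 7.1 kcal/mol in electronic energy between the minima at the two ends of the path at B3LYP-D3(BJ)/def2-SVP in the gas phase. The two sides show a reaction energy of 5.8 kcal/mol in electronic energy between the separate, relaxed molecules of the two sides at ωB97M-V/def2-TZVP//B3LYP-D3(BJ)/def2-SVP in the gas phase. The blind forecast of 4.0 kcal/mol for the reaction energy in electronic energy between the separate, relaxed molecules of the two sides at ωB97M-V/def2-TZVP//B3LYP-D3(BJ)/def2-SVP in the gas phase was 1.8 kcal/mol too low, which counts as a hit.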